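The bonds to be made and broken are read by their atom labels from the reaction `Brc1ccc([C:10]([CH:1]=[C:8]=[O:6])=[O:7])cc1.C[CH:2]=[O:3]>>C[C@@H:2]1[O:7][C:10](c2ccc(Br)cc2)=[CH:1][C:8](=[O:6])[O:3]1`. As drawn, from left to right, this step is a [4+2] cycloaddition of an alpha-oxoketene with a carbonyl compound to a 1,3-dioxin-4-one. One partner, `[O:6]=[C:8]=[CH:1][C:10](=[O:7])c1ccc(Br)cc1`, carries a para-bromophenyl group on C10. C10 is a ketone carbon, double-bonded to O7 and single-bonded to C1. C1 bears one hydrogen and is double-bonded to C8, and C8 is double-bonded to O6, which completes the ketene unit. The bromine stands on the benzene carbon opposite the one joined to C10, and no bond of the benzene ring or of the bromine changes. The other partner, `C[CH:2]=[O:3]`, is acetaldehyde: C2 bears a methyl group and one hydrogen and is double-bonded to O3.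

Two bonds form. O7-C2 joins the ketone oxygen to the aldehyde carbon, and C8-O3 joins the ketene carbon to the aldehyde oxygen. No pair of atoms bonded in the reactants comes apart. C2-O3 drops to a single bond, as do O7-C10 and C1-C8, and C10-C1 rises to a double bond. O6 stands on C8 as a carbonyl oxygen on both sides of the arrow.

The product holds a new six-membered ring of C2, O7, C10, C1, C8 and O3. C2 now bears two ring oxygens beside its methyl group and hydrogen, and it is a stereocentre, drawn in one configuration. C10 bears the para-bromophenyl group on the new ring double bond, and C8 is now an ester carbon.

Both barriers are electronic energies in the gas phase, counted from the complex of the two partners, on geometries from B3LYP-D3(BJ)/def2-SVP. A complex of the two molecules lies 7.6 kcal/mol below them at B3LYP-D3(BJ)/def2-SVP, and the saddle point 2.9 kcal/mol below them: counted from the separated molecules the barrier would be negative, so the barriers here count from the complex. The depth of the complex is no sharp number here: in a double-zeta basis close partners borrow each other's basis functions, and that lowers both the complex and the transition state by a few kcal/mol against the separated molecules. This step's barrier is 4.7 kcal/mol at B3LYP-D3(BJ)/def2-SVP and 6.6 kcal/mol at B3LYP-D3(BJ)/def2-TZVP: it moves by +1.9 kcal/mol. Its class, 248 steps computed alike, has a median of +1.7 kcal/mol for that change, with eight of ten from +0.8 kcal/mol to +2.4 kcal/mol: this step lies inside that span. The barrier at B3LYP-D3(BJ)/def2-SVP with the class's median added came within 0.9 kcal/mol of the barrier at B3LYP-D3(BJ)/def2-TZVP in eight of ten or more of these steps: allow for as much on a next step of the class. This step's own sum, 6.4 kcal/mol, misses its barrier at B3LYP-D3(BJ)/def2-TZVP by 0.2 kcal/mol: within the allowance; taken as it is, the barrier at B3LYP-D3(BJ)/def2-SVP misses that at B3LYP-D3(BJ)/def2-TZVP by 1.9 kcal/mol; this step is one of the 248 steps counted.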